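Start at the reactant end of the path, with every bond still as drawn and two separate molecules to look at. The reaction as drawn is `C1CC1[N+:8](=[CH2:3])[O-:4].[CH:5]#[CH:9]>>C1CC1[N:8]1[CH2:3][CH:5]=[CH:9][O:4]1`.

The left-hand molecule is small and easy to read. N8 bears a three-membered carbon ring, a double bond to C3 and a single bond to O4. The formal charges are plus on N8 and minus on O4. C3 is a methylene end with two hydrogens. The second molecule is the simplest alkyne, with C5 and C9 joined by a triple bond, each carrying one hydrogen.

The step drawn here, read from left to right, is a 1,3-dipolar cycloaddition of a nitrone to an alkyne.

Now compare the two sides of the drawing. Two new bonds form, C3-C5 and O4-C9. That closes a ring of five atoms: N8, C3, C5, C9 and O4. C3-N8 drops to a single bond, and the formal charges are gone from the right-hand side. C5 and C9 end up joined by a double bond. N8 ends with three single bonds, to C3, to O4 and to the three-membered ring, and that small ring is drawn the same on both sides.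

The drawing leaves open what the trip costs, so the calculation has to speak from here on. A word on terms: by bond order is meant the Wiberg bond order in the IAO basis, by charge the IAO charge. The setting, unless another is named: electronic energy, B3LYP-D3(BJ)/def2-SVP, the gas phase, with a barrier measured from the complex of the two partners.

Look at the gaps between C3 and C5 and between O4 and C9: the point at 25% of the stretch of the path in which the bonds change has an electronic energy at B3LYP-D3(BJ)/def2-SVP in the gas phase of 14.0 kcal/mol above the complex of the two partners, with 2.34 Å for C3-C5 (bond order 0.20), 2.27 Å for O4-C9 (0.18).

Where on the way does the transition state lie? 39% of the stretch of the path in which the bonds change lies before the transition state.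

How high is that pass? The climb comes out as a 16.3 kcal/mol barrier at B3LYP-D3(BJ)/def2-SVP in the gas phase, in electronic energy, above the complex of the two partners. Beside it stands a 19.0 kcal/mol barrier at ωB97M-V/def2-TZVP//B3LYP-D3(BJ)/def2-SVP in the gas phase, in electronic energy, above the complex of the two partners.

Is this transition state early or late? At the transition state the two forming bonds stand, on average, at 32% of their change in bond order; under 40% counts as early and over 60% as late, so it is early; the per cent of the stretch measures something else, the place on the way. The path has a single stage.

What do C3-C5 and O4-C9 look like beyond the transition state? The point at 77% of the stretch of the path in which the bonds change has an electronic energy at B3LYP-D3(BJ)/def2-SVP in the gas phase of 9.9 kcal/mol below the complex of the two partners, with 1.68 Å for C3-C5 (bond order 0.89), 1.76 Å for O4-C9 (0.77).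

The path goes on beyond the point at 77% of that stretch: the energy there is still 31.0 kcal/mol above the minimum at the product end of the path. For the whole step, the calculation gives a -40.9 kcal/mol reaction energy at B3LYP-D3(BJ)/def2-SVP in the gas phase, in electronic energy, between the minima at the two ends of the path.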